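Let us put the step on the board, `CC(C)(C)[S@H+:1][SiH2-:8]>>CC(C)(C)[S:1][SiH3:8]`, and start with what has to happen to the bonds: Si8-H1 forms and S1-H1 breaks. That is one bond made and one bond broken, and the same hydrogen, H1, belongs to both of them.

Now we read the two structures slowly. On the left, S1 carries a tert-butyl group, the hydrogen H1 and the silicon Si8. We write a formal plus charge on S1 and a formal minus charge on Si8, and Si8 holds two hydrogens of its own. On the right, both formal charges are gone. S1 carries the tert-butyl group and Si8, and Si8 now holds three hydrogens, the former H1 among them. The step drawn here, read from left to right, is a shift of a hydrogen from sulfur to silicon in the Lewis adduct of a silylene with a single thiol molecule, the second half of the insertion into the S-H bond, computed in the gas phase.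

The saddle point between these two structures and the minima on both sides are optimised at B3LYP-D3(BJ)/def2-SVP. The other two levels on our list are single points on those geometries. So we have two open questions. How high is this saddle point above the left-hand structure? And how far does that number differ from one level to the next?

We need a convention before we write any energy down. Unless something else is named, barriers are counted from the reactant at its lowest located minimum and given in electronic energy, in the gas phase, at B3LYP-D3(BJ)/def2-SVP.

We start with the differences and keep the heights for later. We hold the functional and change the basis set, and then we hold that basis set and change the functional. Here is the basis set step. Set against B3LYP-D3(BJ)/def2-SVP, B3LYP-D3(BJ)/def2-TZVP//B3LYP-D3(BJ)/def2-SVP raises the barrier, counted from the reactant at its lowest located minimum, by 1.1 kcal/mol; both barriers are in electronic energy in the gas phase. Next we write the step that brings in the other functional. Set against B3LYP-D3(BJ)/def2-SVP, M06-2X/def2-TZVP//B3LYP-D3(BJ)/def2-SVP raises the barrier, counted from the reactant at its lowest located minimum, by 2.4 kcal/mol; both barriers are in electronic energy in the gas phase.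

Now for the height of the saddle point itself, with the levels in that same order: on the geometries optimised at B3LYP-D3(BJ)/def2-SVP, the saddle point's and those of the minima on both sides, the barrier in electronic energy above the reactant at its lowest located minimum in the gas phase comes to 18.4 kcal/mol at B3LYP-D3(BJ)/def2-SVP, 19.5 kcal/mol at B3LYP-D3(BJ)/def2-TZVP and 20.8 kcal/mol at M06-2X/def2-TZVP.

What separates the two drawn structures themselves, once we leave the saddle point aside? We start a fresh column on the board and open it with a reaction energy of -40.9 kcal/mol in electronic energy between the reactant and the product, each at its lowest located minimum at B3LYP-D3(BJ)/def2-SVP in the gas phase. Beside that entry we write a reaction energy of -41.5 kcal/mol in electronic energy between the reactant and the product, each at its lowest located minimum at B3LYP-D3(BJ)/def2-TZVP//B3LYP-D3(BJ)/def2-SVP in the gas phase. The third line of the column carries a reaction energy of -43.4 kcal/mol in electronic energy between the reactant and the product, each at its lowest located minimum at M06-2X/def2-TZVP//B3LYP-D3(BJ)/def2-SVP in the gas phase.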